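`CCC(=O)[N-:5][N+:1](C)=[CH2:8].Cl[C:9]#[CH:7]`

C8-C7 and N5-C9 are the two bonds that form in `CCC(=O)[N-:5][N+:1](C)=[CH2:8].Cl[C:9]#[CH:7]>>CCC(=O)[N:5]1[N:1](C)[CH2:8][CH:7]=[C:9]1Cl`, and no bond breaks outright as drawn; C8-N1 drops to a single bond, and the triple bond C7-C9 becomes a double bond. One reactant is an open chain whose reacting end atoms, N5 and C8, are linked through N1. N5 carries the negative formal charge and a propanoyl group, whose carbonyl carbon is bonded directly to it. N1 carries the positive formal charge and a methyl group, and it is bonded to N5 by a single bond and to C8 by a double bond. C8 is an unsubstituted methylene end with two hydrogens. The other reactant is chloroethyne, a molecule of two carbons: C9 bears the chlorine atom, and C7 bears the one hydrogen. The product is neutral and contains a new five-membered ring with two adjacent nitrogen atoms. The carbon-carbon double bond of that ring has the chlorine atom at one end and a hydrogen at the other, and the ring's methylene group is bonded to the methylated nitrogen.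

We have computed 42 reactions of this reaction's class ourselves and counted them into a card (the numbers of one class's reactions, counted together); as drawn, each of them is a 1,3-dipolar cycloaddition of an azomethine imine to an alkyne; these reactions all pair an azomethine imine with a terminal alkyne; for each the path counted is the one that bonds the substituted carbon of the alkyne to the nitrogen end of the dipole. A barrier counts from the separated molecules; all energies are electronic, at ωB97M-V/def2-TZVP//B3LYP-D3(BJ)/def2-SVP in the gas phase. 9.9 kcal/mol is the card's median barrier, and 4.4 kcal/mol to 13.3 kcal/mol holds eight of ten of its barriers. As an estimate for a member left out, the median of the others has a mean absolute error of 2.7 kcal/mol; for 43% of the members it lies within two kcal/mol. This reaction's own estimate, made without it, is 9.9 kcal/mol. Calculated, this reaction's barrier is 10.5 kcal/mol. The range of eight in ten of the card's barriers has this one inside it. The estimate missed by 0.6 kcal/mol, too low; that is smaller than the card's mean error of 2.7 kcal/mol. At the saddle point, C8-C7 measures 2.05 Å to 2.28 Å in eight of ten of the card's reactions, 2.15 Å by the card's estimate and 2.20 Å in the calculation; N5-C9 measures 2.39 Å to 2.62 Å in eight of ten of the card's reactions, 2.50 Å by the card's estimate and 2.49 Å in the calculation.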